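The forecaster thought first of a shift of a saturated carbon over three atoms. The structures are the reactant `C[CH:6](N)[CH:4](N)[CH:5]=[C:8]=O` and the product `C[CH:6](N)[C:8](=O)/[CH:5]=[CH:4]/N`. In the reactant C6 carries a methyl group and an amino group and is bonded to C4, which carries the second amino group. C4 is bonded to C5, and C5 is doubly bonded to C8, the carbon that also bears the oxygen. Between reactant and product C6-C4 breaks and C6-C8 forms. As drawn, C8-C5 drops to a single bond, and C5-C4 rises to a double bond. The four reacting atoms C6, C4, C5 and C8 make up a ring at the transition state.

The forecaster pictured C6 bridged between its old and its new partner, with both partial bonds long. It reasoned that the amino group on the migrating carbon could donate as the old bond loosens, and that the cumulated unit could take up negative charge on its oxygen. The forecaster argued that the second amino group would feed the developing double bond as well. A push-pull transition state of this kind was expected to cost much less than an unassisted alkyl shift. The forecaster reasoned also that a four-bonded carbon must be moved over some distance, and that charge separation would be only partly compensated without a surrounding medium. Its barrier guess was meant to balance these two considerations. The forecaster judged the product to be much more stable than the reactant, and it thought that this would pull the transition state toward the reactant side. It assumed nevertheless that genuine sharing of the migrating carbon would keep the two distances long and alike, so the transition state was expected to be central. The breaking bond was expected to be somewhat the shorter of the two.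

The geometry comes before the energies. The calculation places the migrating carbon at 2.40 Å for C6-C4 and 2.24 Å for C6-C8 at the transition state. For the electronic description, the charges are IAO charges and the bond orders are of Wiberg's kind, in the IAO basis, at B3LYP-D3(BJ)/def2-SVP on the data set's geometries. On the bond to the old partner, C6-C4 has made 72% of its change in bond order at the transition state; on the bond to the new partner, C6-C8 has made 37% of its change in bond order. The calculation gives a C6-C4 bond order of 0.27 and a C6-C8 bond order of 0.35. Within the three-carbon unit it gives a C8-C5 bond order of 1.54 and a C5-C4 bond order of 1.10. For the charges the calculation gives C6 with a charge of -0.11 e, C8 with a charge of 0.34 e and C4 with a charge of 0.08 e. Averaged over both bonds, on average the two forming and breaking bonds stand at 55% of their change in bond order.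

A convention is needed for the energies: what follows is electronic energy at B3LYP-D3/TZVP in the gas phase wherever nothing else is named, with each barrier counted from the reactant as the data set optimised it on its own. The RGD1 data set reports no path followed from this saddle point at a DFT level; it assigned the saddle point to this reaction with a trained classifier; the energies, at B3LYP-D3/TZVP, are the set's own, and the bond orders and charges are ours, at B3LYP-D3(BJ)/def2-SVP on the set's geometries. The data set lists this step in the opposite direction: the side told here as the reactant is the one that it lists as the product, and the barrier told here is counted from the data set's own energies of the saddle point and of that side. For the shift the calculation gives a 53.3 kcal/mol barrier in electronic energy at B3LYP-D3/TZVP in the gas phase (above the reactant as the data set optimised it on its own). Between the two sides it gives a reaction energy in electronic energy at B3LYP-D3/TZVP in the gas phase (between the molecules of the two sides, each as the data set optimised it on its own) that comes to -16.5 kcal/mol. The way back has a 69.8 kcal/mol reverse barrier in electronic energy at B3LYP-D3/TZVP in the gas phase (above the product as the data set optimised it on its own).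

The verdicts can be taken item by item. On the height of the saddle point: the blind forecast of 32.0 kcal/mol for the barrier in electronic energy at B3LYP-D3/TZVP in the gas phase (above the reactant as the data set optimised it on its own) was 21.3 kcal/mol too low. On its position: the blind forecast that the transition state would be central holds: the saddle point is central. On the breaking bond: the blind forecast of 2.12 Å for C6-C4 at the transition state was 0.28 Å too short. On the forming bond: the forecast of 2.28 Å for C6-C8 was 0.04 Å too long, which counts as a hit.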